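To the forecaster, the first thought on seeing `C=[CH:3][CH2:1][NH:6]C(N)=O` was that the carbon C1 would give up two partners in the same step. As drawn, C1 carries the vinyl carbon C3, the hydrogen H1 and the urea nitrogen N6. On the product side stand `[H]/[C-:1]=[NH+:6]\C(N)=O` and `C=[CH2:3]`. C1-C3 breaks, C1-H1 breaks, and C3-H1 forms. C1, C3 and H1 are the reacting atoms, and at the transition state they form a ring of three atoms. C1 is left with only N6 and one remaining hydrogen, and it is drawn with a formal negative charge next to a formally positive N6.

The forecaster pictured the step as the reverse of a divalent carbon inserting into a carbon-hydrogen bond of the alkene. It reasoned that two strong single bonds would be traded for a new carbon-hydrogen bond, one pi bond and a high-energy divalent carbon, so that the reaction should be steep in energy. The forecaster inferred that the transition state should lie close to the products. The carbon-carbon separation was expected to be stretched past any bonding distance, and the migrating hydrogen was expected to bridge while already belonging mostly to the vinyl carbon. The forecaster thought that the lone pair of the urea nitrogen would ease the barrier somewhat by donating toward the emptying carbon. It reasoned that the neighbouring carbonyl group would weaken this help, so that the barrier should remain very high.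

The geometry of the three-membered arrangement comes next. The breaking carbon-carbon bond starts with C1-C3 measuring 1.51 Å at the reactant end of the path, and the optimised saddle point has C1-C3 measuring 2.17 Å at the transition state. On this distance, the forecast of 2.25 Å for C1-C3 was 0.08 Å too long, which counts as a hit. The hydrogen is next in view: the saddle point shows C3-H1 measuring 1.33 Å, on the way to C3-H1 measuring 1.10 Å at the product end of the path. The blind forecast of 1.35 Å for C3-H1 at the transition state was 0.02 Å too long, which counts as a hit. The hydrogen can also be seen from the side of the carbon it leaves, where the path begins with C1-H1 measuring 1.10 Å at the reactant end of the path. At the saddle point, C1-H1 at the transition state, 1.25 Å, is shorter than C3-H1, 1.33 Å.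

How far has each bond come in terms of electrons? For this question, bond orders are Wiberg bond orders in the IAO basis and charges are IAO charges, at B3LYP-D3(BJ)/def2-SVP. The calculation assigns a bond order of 0.39 for C3-H1 at the transition state, and the bond order of C1-H1 at the transition state, 0.54, and that of C1-C3, 0.51, are about the same. By both distance and bond order, the guess that the hydrogen would already belong mostly to the vinyl carbon does not hold. The link to nitrogen carries a bond order of 1.25 for C1-N6 at the transition state. In terms of progress, C3-H1 has covered 42% of the way to its product bond order, C1-H1 has covered 43% of the way to its product bond order, and C1-C3 has covered 50% of the way to its product bond order. On average the three forming and breaking bonds stand at 45% of their change in bond order, and the computed structure comes with a synchronicity of 0.94 at the transition state. Along the path the bonds change in one stage. As to where the saddle point lies between the two ends, the blind forecast that the transition state would be late does not hold: this is a central transition state.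

The charges describe the same three atoms. C1 goes from -0.14 e on C1 at the reactant end of the path to -0.28 e on C1 at the transition state. H1 goes from 0.13 e on H1 at the reactant end of the path to 0.20 e on H1 at the transition state, and C3 from -0.14 e on C3 at the reactant end of the path to -0.21 e on C3 at the transition state.

The energies remain. By convention, what follows is electronic energy at ωB97M-V/def2-TZVP on geometries from B3LYP-D3(BJ)/def2-SVP in the gas phase wherever nothing else is named, with each barrier counted from the minimum at the reactant end of the path. The fragmentation comes with a 61.5 kcal/mol reaction energy in electronic energy between the minima at the two ends of the path at ωB97M-V/def2-TZVP//B3LYP-D3(BJ)/def2-SVP in the gas phase. Reaching the saddle point takes a barrier of 86.4 kcal/mol in electronic energy above the minimum at the reactant end of the path at ωB97M-V/def2-TZVP//B3LYP-D3(BJ)/def2-SVP in the gas phase. For the height of this climb, the blind forecast of 90.0 kcal/mol for the barrier in electronic energy above the minimum at the reactant end of the path at ωB97M-V/def2-TZVP//B3LYP-D3(BJ)/def2-SVP in the gas phase was 3.6 kcal/mol too high.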